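Start with the drawing: `C/[N:3]=[N+:4](\C)[N-:8]C.CC[C:6]#[CH:7]>>CC[C:6]1=[CH:7][N:3](C)[N:4](C)[N:8]1C`. N3, N4 and N8 each carry a methyl group, with the positive charge on N4 and the negative charge on N8. On the alkyne, C6 bears an ethyl group and C7 a hydrogen. As drawn, from left to right, this step is a 1,3-dipolar cycloaddition of an azimine to an alkyne. The new bonds are N3-C7 and N8-C6, and they close a five-membered ring of three nitrogens and two carbons. N3-N4 drops to a single bond, and C7-C6 goes from triple to double.

The forecaster reasoned that the lone pair of the three-nitrogen array would be poorly stabilised and that the gap between its frontier orbitals would be small. The forecaster expected such a dipole to react readily even with an alkyne that has no activating group. The ethyl group on C6 and the methyl groups should get in the way of the approach. It reasoned that bending the alkyne would cost something, but that the already bent dipole would ease the approach.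

The forecaster reasoned that two strong sigma bonds would replace two pi bonds. It argued that the pi bonds of an alkyne were relatively weak. It mistakenly thought the weak nitrogen-nitrogen framework would gain from becoming ordinary single bonds, when that change in itself costs pi bonding. Repulsion between lone pairs on three adjacent nitrogens should limit that supposed gain. The forecaster concluded that the reaction would run strongly downhill.

Energies are given in electronic energy at ωB97M-V/def2-TZVP//B3LYP-D3(BJ)/def2-SVP in the gas phase, unless something else is named, and a barrier is counted from the separated molecules. The calculation arrives at a 27.6 kcal/mol barrier in electronic energy above the separated molecules at ωB97M-V/def2-TZVP//B3LYP-D3(BJ)/def2-SVP in the gas phase. On the height of this climb, the blind forecast of 14.0 kcal/mol for the barrier in electronic energy above the separated molecules at ωB97M-V/def2-TZVP//B3LYP-D3(BJ)/def2-SVP in the gas phase came out 13.6 kcal/mol too low.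

The same saddle point can also be quoted as a 20.5 kcal/mol barrier in electronic energy above the complex of the two partners at ωB97M-V/def2-TZVP//B3LYP-D3(BJ)/def2-SVP in the gas phase. Counted from the complex of the two partners the barrier in electronic energy at B3LYP-D3(BJ)/def2-SVP in the gas phase is 5.2 kcal/mol lower than counted from the separated molecules. Keep basis-set superposition in mind: with a double-zeta basis, partners that sit close use each other's basis functions, so the complex and the saddle point both come out a few kcal/mol too low relative to the separated molecules.

The same structures can also be handed to other methods. With the saddle point and the minima on both sides kept as optimised at B3LYP-D3(BJ)/def2-SVP, the barrier in electronic energy above the separated molecules in the gas phase comes to 22.9 kcal/mol at B3LYP-D3(BJ)/def2-SVP, 29.7 kcal/mol at B3LYP/6-31G(d), 26.3 kcal/mol at M06-2X/6-311+G(d,p), 29.0 kcal/mol at ωB97X-D/def2-TZVP and 27.6 kcal/mol at ωB97M-V/def2-TZVP. Taking the shifts one at a time, going from B3LYP-D3(BJ)/def2-SVP to B3LYP/6-31G(d)//B3LYP-D3(BJ)/def2-SVP, in electronic energy in the gas phase, raises the barrier, counted from the separated molecules, by 6.8 kcal/mol. Next, going from B3LYP-D3(BJ)/def2-SVP to M06-2X/6-311+G(d,p)//B3LYP-D3(BJ)/def2-SVP, in electronic energy in the gas phase, raises the barrier, counted from the separated molecules, by 3.3 kcal/mol. Then, going from B3LYP-D3(BJ)/def2-SVP to ωB97X-D/def2-TZVP//B3LYP-D3(BJ)/def2-SVP, in electronic energy in the gas phase, raises the barrier, counted from the separated molecules, by 6.1 kcal/mol.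

The step ends in the ring `CCC1=CN(C)N(C)N1C`. The path has a -44.8 kcal/mol reaction energy in electronic energy between the minima at the two ends of the path at B3LYP-D3(BJ)/def2-SVP in the gas phase. The same path shows a -46.9 kcal/mol reaction energy in electronic energy between the minima at the two ends of the path at ωB97M-V/def2-TZVP//B3LYP-D3(BJ)/def2-SVP in the gas phase. The two sides have a -53.2 kcal/mol reaction energy in electronic energy between the separate, relaxed molecules of the two sides at ωB97M-V/def2-TZVP//B3LYP-D3(BJ)/def2-SVP in the gas phase. The blind forecast of -52.0 kcal/mol for the reaction energy in electronic energy between the separate, relaxed molecules of the two sides at ωB97M-V/def2-TZVP//B3LYP-D3(BJ)/def2-SVP in the gas phase came out 1.2 kcal/mol too high, which counts as a hit.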